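Look first at the reacting atoms in `C[OH:8].[H]/N=[C:7](/C)[CH:4](N)O>>N[CH2:4]O.[H]/N=[C:7](/C)[O:8]C`. In methanol, O8 carries a methyl group and H8. In the other molecule, C7 carries a methyl group, is doubly bonded to a nitrogen bearing one hydrogen, and is singly bonded to C4. C4 in turn carries an amino group, a hydroxyl group and one hydrogen. Neither molecule has a formal charge as drawn.

The bonds that change in this step: a carbon-hydrogen bond forms, a carbon-oxygen bond forms, a carbon-carbon bond breaks and a hydrogen-oxygen bond breaks; the members of its class, steps that start from two molecules, drawn from a public data set and recomputed here, share this pattern. Of a structure only the changing bonds, and which of them have an atom in common, decide on membership; 10 non-hydrogen atoms is the largest member's size.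

The two molecules trade partners. C4-C7 breaks, which parts the carbon bearing the amino and hydroxyl groups from the imine carbon. O8-H8 breaks, which parts methanol's oxygen from its hydrogen. C4-H8 forms, giving H8 a new place on carbon. C7-O8 forms, joining methanol's oxygen to the imine carbon. The oxygen that ends up on C7 is O8 from methanol, and the hydroxyl group on C4 is a separate one. At the saddle point C4, H8, O8 and C7 stand in a ring of four atoms. In the products, C4 bears two hydrogens beside its amino and hydroxyl groups, as aminomethanol, and C7 bears a methoxy group where C4 was attached, as a methyl imidate.

B3LYP-D3(BJ)/def2-SVP, gas phase, for energies, geometries and harmonic frequencies alike; in this class two molecules meet at the saddle point, and both barriers count from the separated molecules. No vibration is ever at rest; what all of them keep at absolute zero is the zero-point energy, and its change enters the barrier. -3.9 kcal/mol: that is the correction of this step, whose barrier is 71.5 kcal/mol in electronic energy and 67.6 kcal/mol with zero-point energy. 66 steps counted for the class: a median correction of -3.2 kcal/mol, four in five between -4.1 kcal/mol and -1.3 kcal/mol; this step's correction lies inside that range. To estimate a further step of this class, take 3.2 kcal/mol off its electronic barrier and expect to be within 1.9 kcal/mol, as for at least four in five counted steps. Here: 71.5 kcal/mol less 3.2 kcal/mol leaves 68.3 kcal/mol, against 67.6 kcal/mol computed: 0.7 kcal/mol apart, inside the margin. This step's electronic barrier is better taken from ωB97M-V/def2-TZVP, which on the same geometries gives 80.9 kcal/mol.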